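In `Cl[C:5]#[N+:6][N-:3]c1ccccc1` a chlorine atom sits on C5 and a phenyl group on N3. The chain C5, N6, N3 is drawn with a triple bond between C5 and N6, a formal positive charge on N6 and a formal negative charge on N3. The partner, `c1coc(C[C:8]#[CH:2])n1`, is a terminal alkyne: C2 carries one hydrogen atom, and C8 carries a methylene group. That methylene group leads on to an oxazole, a ring of five atoms holding one oxygen and one nitrogen, and it is joined to the ring carbon that lies between those two atoms. Two bonds form and none breaks: C5-C2 forms between the chlorine-bearing carbon of the chain and the terminal carbon of the alkyne, and N3-C8 forms between the phenyl-bearing nitrogen and the alkyne carbon that carries the methylene group. At the transition state the reacting atoms C5, N6, N3, C8 and C2 make up a ring of five atoms. In the product `Cl[c:5]1[n:6][n:3](-c2ccccc2)[c:8](Cc2ncco2)[cH:2]1` that ring is closed and both formal charges are gone; C5-N6 and C2-C8, each drawn as a triple bond in its reactant, are now ring bonds. The numbers of 31 reactions of our own computing, each, as drawn, a 1,3-dipolar cycloaddition of a nitrile imine to an alkyne, stand together on a card (a summary in numbers, counted over reactions of one class) of this reaction's class; these reactions all pair a nitrile imine with a terminal alkyne; for each the path counted is the one that bonds the substituted carbon of the alkyne to the nitrogen end of the dipole; each holds 17 to 23 non-hydrogen atoms in all. The setting: electronic energy, ωB97M-V/def2-TZVP//B3LYP-D3(BJ)/def2-SVP, the gas phase; a barrier is measured from the separated molecules. The barriers on the card centre on a median of 3.2 kcal/mol and, for eight of ten, stay between 1.7 kcal/mol and 7.0 kcal/mol. The card's test on itself: each member is left out in turn and given the median of the others; the mean absolute error is 2.1 kcal/mol, and 55% of the estimates lie within two kcal/mol. For this reaction, left out of the count, the card says 3.5 kcal/mol. The barrier that the calculation finds for this reaction is 2.7 kcal/mol. Held against the range that eight in ten of the card's barriers fill, this barrier lies inside it. The estimate stands 0.8 kcal/mol too high, which is smaller than the 2.1 kcal/mol that the card errs by on the mean. At the saddle point, C5-C2: between 2.26 Å and 2.34 Å in eight of ten of the card's reactions, 2.30 Å by the card's estimate, 2.33 Å in the calculation; N3-C8: between 2.55 Å and 2.81 Å in eight of ten of the card's reactions, 2.68 Å by the card's estimate, 2.61 Å in the calculation.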